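Begin at the reactant end of the path, before any bond has started to change. The step as drawn runs `C[c:5]1[n:8][n:6](Cc2ccccc2)[c:1](=O)[o:7]1>>C[C:5]#[N+:8][N-:6]Cc1ccccc1.O=[C:1]=[O:7]`. As drawn, from left to right, this step is a loss of carbon dioxide from a 1,3,4-oxadiazol-2(3H)-one to a nitrile imine.

What do you have at that end? One molecule, `C[c:5]1[n:8][n:6](Cc2ccccc2)[c:1](=O)[o:7]1`, built on a five-membered ring of C5, N8, N6, C1 and O7. Walk round that ring with me, atom by atom. C5 carries a methyl group and is joined to N8 and O7. N8 carries no group at all; its two neighbours are C5 and N6. N6 carries the benzyl group, a methylene linked to a phenyl ring, and is bonded on to C1. C1 carries a carbonyl oxygen outside the ring, and O7 links C1 back to C5.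

Which bonds have to go? Two bonds break: C5-O7 and N6-C1. Both are ring bonds, and they sit on opposite sides of the ring, so cutting them leaves two parts. Does any new bond form between atoms that started apart? None does. What leaves, then? C1, O7 and the carbonyl oxygen depart as `O=[C:1]=[O:7]`, and in that molecule C1-O7 is a double bond. What stays behind? An open chain, `C[C:5]#[N+:8][N-:6]Cc1ccccc1`, running from the methyl group through C5, N8 and N6 to the benzyl group. In that chain C5-N8 is drawn as a triple bond, N8 bears a formal positive charge and N6 bears a formal negative charge. The N8-N6 link is there on both sides of the arrow.

And the groups? The methyl group stands on C5 at both ends of the path, and the benzyl group stands on N6 at both ends. So the two carbon-bearing substituents travel with the chain, and N8 sits between them with nothing attached. The calculation followed the path from the saddle point down to both ends: the closed ring at one, the chain and carbon dioxide at the other.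

Energies are electronic, at B3LYP-D3(BJ)/def2-SVP in the gas phase, counted from the minimum at the reactant end of the path; how far a bond has come means the share made of its change in Wiberg bond order between the path's two ends. 53.2 kcal/mol up to the saddle point, +41.8 kcal/mol from end to end of the path. The saddle point in numbers: C5-O7 2.48 Å (bond order 0.11) and N6-C1 1.66 Å (bond order 0.63). At the saddle point the two breaking bonds have come 68% of their way on the mean; its class, 44 steps computed alike, has a median of 70%, with eight of ten from 68% to 70%: this step lies at the lower edge of that span, within a point of its end. Cut in two at their median reaction energy, +37.1 kcal/mol, these steps stand so: the less uphill half has its saddle points at a median of 70%, the other half at 70%: within a point of each other: in this class the two halves do not part; this step is of the more uphill half. Its class beside two others computed alike, in the order of their median reaction energies; each gives that median and the median of how far the bonds have come at the saddle points: 85 steps of the kind a hydride shift from boron to carbon in the Lewis adduct of a borane and a carbonyl compound: -37.5 kcal/mol, 10%; 120 steps of the kind a propargyl Claisen-type [3,3]-sigmatropic rearrangement to an allene: -24.9 kcal/mol, 38%; this step's own class, 44 steps: +37.1 kcal/mol, 70%. Over the steps of this step's class the bond in C5-O7's place is the further along at the saddle point in 98 of every 100, the one in N6-C1's place in 0; in 2 the two are level or no call can be made; in this step C5-O7 is the further along. On a next step of this step's class allow for 2 points to either side of the class's median: eight of ten or more of its steps lie within that.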